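What happens to the bonds, and at what energy, in the reaction `COC(=O)[C:1](C)=[N+:4]=[N-:6].c1coc([C:3]#[CH:5])n1>>COC(=O)[C@@:1]1(C)[N:4]=[N:6][C:3](c2ncco2)=[CH:5]1`?

Start with the groups on the reacting atoms. C1, the carbon of the diazo group, carries a methyl group and a methyl ester group, whose carbonyl carbon is bonded directly to C1. C1 is joined to N4, which bears the formal positive charge, and N4 is joined to the terminal N6, which bears the formal negative charge. In the alkyne, C3 carries the oxazole ring, attached through the ring carbon that stands between oxygen and nitrogen, and C5 at the other end of the triple bond carries a hydrogen atom.

Two bonds form: C1-C5 and N6-C3. C1-N4, double as drawn in the diazo compound, drops to a single bond. C5-C3, triple as drawn in the alkyne, is a double bond in the product. N4-N6 is drawn double on both sides of the arrow, and the formal charges are gone on the right. The product holds a new ring of five atoms. In that ring, C1 keeps the methyl group and the ester group, C3 keeps the oxazole ring, and C5 keeps its hydrogen atom.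

The step drawn here, read from left to right, is a 1,3-dipolar cycloaddition of a diazo compound to an alkyne.

Along the path the bonds change in one stage.

What follows is electronic energy at B3LYP-D3(BJ)/def2-SVP in the gas phase, with each barrier counted from the complex of the two partners, wherever nothing else is named.

Bond orders are Wiberg bond orders in the IAO basis and charges are IAO charges.

The atom pairs to look at along the path are C1 with C5 and N6 with C3. The point at 25% of the stretch of the path in which the bonds change has an electronic energy at B3LYP-D3(BJ)/def2-SVP in the gas phase of 20.3 kcal/mol above the complex of the two partners, with 2.24 Å for C1-C5 (bond order 0.25), 2.42 Å for N6-C3 (0.17).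

Where does the transition state lie? The transition state is reached at 31% of the stretch of the path in which the bonds change.

How high does it stand? The calculation gives a barrier of 20.9 kcal/mol above the complex of the two partners, in electronic energy at B3LYP-D3(BJ)/def2-SVP in the gas phase. Beside it stands a barrier of 21.6 kcal/mol above the complex of the two partners, in electronic energy at ωB97M-V/def2-TZVP//B3LYP-D3(BJ)/def2-SVP in the gas phase.

How far have the two forming bonds come there? At the transition state the two forming bonds stand, on average, at 27% of their change in bond order; under 40% counts as early and over 60% as late, so it is early; the per cent of the stretch measures something else, the place on the way.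

In shape, the transition state is s-trans: the carbonyl group on C1 has its oxygen on the side of its bond to C1 away from the double bond C1-N4.

The bonds to look at next are again C1-C5 and N6-C3. The point at 99% of the stretch of the path in which the bonds change has an electronic energy at B3LYP-D3(BJ)/def2-SVP in the gas phase of 27.4 kcal/mol below the complex of the two partners, with 1.53 Å for C1-C5 (bond order 0.98), 1.54 Å for N6-C3 (0.98). From the point at 99% of that stretch the energy has 11.8 kcal/mol yet to fall to the minimum at the product end of the path. The step has a -39.2 kcal/mol reaction energy between the minima at the two ends of the path, in electronic energy at B3LYP-D3(BJ)/def2-SVP in the gas phase.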